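Start with what the forecaster could see, and what stayed hidden from it. It saw the two drawn structures, `C[NH:9][C@H:2](C#N)[CH2:5]O` and `C[NH+:9]([CH2:5]O)[CH-:2]C#N`, and it was told which bonds change. It saw no energy, no length and no bond order. You can read the same things off the drawing yourself. C2 carries the cyano group, the amine nitrogen N9 and the hydroxymethyl carbon C5. N9 carries a methyl group and a hydrogen. In the product N9 has a formal positive charge and C2 a formal negative one. The bond N9-C5 forms, and the bond C2-C5 breaks, so the hydroxymethyl group moves from carbon to the neighbouring nitrogen.

How did the forecast get from there to a barrier? The forecaster reasoned that the charge-separated product should be much less stable than the neutral amino nitrile. It expected the barrier to be the cost of reaching that product plus an extra for the three-centre arrangement at the saddle point. What about the look of the saddle point? The forecaster argued that a transition state leading to a high-lying product should look like that product, so it expected a late one. For the geometry it expected the carbon-carbon bond to C5 to be largely gone, and it expected the new bond to nitrogen to stand only somewhat beyond its final length.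

Now to the calculation, geometry at the head of the queue. Where do the two bonds begin and end? The optimised minima have a C2-C5 distance of 1.54 Å at the reactant end of the path and an N9-C5 distance of 1.51 Å at the product end of the path. At the saddle point you find an N9-C5 distance of 2.04 Å at the transition state. On this forming bond, the forecast of 1.85 Å for N9-C5 was 0.19 Å too short. The other distance to look at belongs to the bond being given up, and the optimised structure has a C2-C5 distance of 2.26 Å. The forecast of 2.15 Å for C2-C5 was 0.11 Å too short, which counts as a hit.

How high is the climb? One convention before any energy: barriers are counted from the minimum at the reactant end of the path; unless something else is named they are given in electronic energy, in the gas phase, at B3LYP-D3(BJ)/def2-SVP. Single points on the same geometries give a 95.1 kcal/mol barrier in electronic energy above the minimum at the reactant end of the path at M06-2X/def2-TZVP//B3LYP-D3(BJ)/def2-SVP in the gas phase. A second functional yields a 94.9 kcal/mol barrier in electronic energy above the minimum at the reactant end of the path at ωB97M-V/def2-TZVP//B3LYP-D3(BJ)/def2-SVP in the gas phase. At the level of the geometry itself the calculation finds an 89.2 kcal/mol barrier in electronic energy above the minimum at the reactant end of the path at B3LYP-D3(BJ)/def2-SVP in the gas phase. As for that number, the blind forecast of 62.0 kcal/mol for the barrier in electronic energy above the minimum at the reactant end of the path at B3LYP-D3(BJ)/def2-SVP in the gas phase was 27.2 kcal/mol too low.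

How far have the bonds come at the top? A word on terms: by bond order is meant the Wiberg bond order in the IAO basis, by charge the IAO charge. In these terms, N9-C5 stands at 40% of its change in bond order at the transition state, and C2-C5 stands at 69% of its change in bond order. You can also ask for the mean: on average the two forming and breaking bonds stand at 54% of their change in bond order. That brings you to the place of the saddle point along the path: the blind forecast that the transition state would be late does not hold: the saddle point is central.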